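Only the structures lay before the forecaster, along with the bonds that change, the level and the medium; no number from the calculation was in view.

The reaction as drawn is `Cl/[CH:4]=[CH:8]/[CH:9]=[CH2:3].Fc1ccc(C[CH:6]=[O:5])cc1>>Fc1ccc(C[C@H:6]2[C@@H:4](Cl)[CH:8]=[CH:9][CH2:3][O:5]2)cc1`. As drawn, from left to right, this step is a hetero-Diels-Alder reaction of a diene with a heterodienophile. Partner A is `[CH2:3]=[CH:9]/[CH:8]=[CH:4]/Cl`, which bears C3, C4, C8 and C9, and partner B is `[O:5]=[CH:6]Cc1ccc(F)cc1`, which bears O5 and C6.

What do the drawn structures demand? Two bonds form, C4-C6 and C3-O5, and they close a ring of six atoms in the product, with O5 as its one oxygen. The chlorine stays on C4, and the fluorophenylmethyl group stays on C6. C6-O5 drops to a single bond, C4-C8 and C9-C3 drop to single bonds, and C8-C9 gains double-bond character.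

How high should the barrier be? The forecaster reasoned that the carbonyl of partner B would be a weak dienophile. It reasoned that partner A would have no donor to raise its reactivity. The forecaster concluded that the step would be sluggish.

How long should the two forming bonds be at the transition state? The forecaster judged that C3-O5 would be the more polar bond, with oxygen as the nucleophilic end of the carbonyl. It expected C3-O5 to be noticeably shorter than C4-C6. The forecaster reasoned that the chlorine would make C4 a poorer nucleophile toward the carbonyl carbon, and that this would push the carbon-carbon distance out.

Where should the transition state sit along the path? The forecaster reasoned that a step exothermic but not strongly so, with uneven bond formation, would place it around the middle.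

With the structures read and the forecast laid out, the calculation can speak, beginning with the height of the climb. The level is PBE0-D3(BJ)/def2-SVP//B3LYP-D3(BJ)/def2-SVP in the gas phase, the energies are given in electronic energy and a barrier is counted from the separated molecules, unless something else is named. The computed saddle point stands at a 14.7 kcal/mol barrier at PBE0-D3(BJ)/def2-SVP//B3LYP-D3(BJ)/def2-SVP in the gas phase, in electronic energy, above the separated molecules. The blind forecast of 31.0 kcal/mol for the barrier in electronic energy above the separated molecules at PBE0-D3(BJ)/def2-SVP//B3LYP-D3(BJ)/def2-SVP in the gas phase turned out 16.3 kcal/mol too high.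

What lies beyond the saddle point? The step closes with a reaction energy of -37.1 kcal/mol at PBE0-D3(BJ)/def2-SVP//B3LYP-D3(BJ)/def2-SVP in the gas phase, in electronic energy, between the separate, relaxed molecules of the two sides.

How do the frontier orbitals of the partners line up? Partner A has the HOMO of partner A at -6.5 eV at B3LYP-D3(BJ)/def2-SVP and the LUMO of partner A at -1.2 eV at B3LYP-D3(BJ)/def2-SVP. Partner B has the HOMO of partner B at -6.7 eV at B3LYP-D3(BJ)/def2-SVP and the LUMO of partner B at -0.9 eV at B3LYP-D3(BJ)/def2-SVP. Across the two pairings, the gap from the HOMO of partner A to the LUMO of partner B at B3LYP-D3(BJ)/def2-SVP, 5.6 eV, and the gap from the HOMO of partner B to the LUMO of partner A at B3LYP-D3(BJ)/def2-SVP, 5.5 eV, are about the same.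

What does the path itself look like? The path has a single stage, and its saddle point carries a single imaginary frequency of 540i cm-1.

Now the geometry of that saddle point, one new bond at a time. The optimised structure has C4-C6 measuring 2.08 Å at the transition state. The forecast of 2.35 Å for C4-C6 turned out 0.27 Å too long.

The other new bond comes with C3-O5 measuring 1.99 Å. The forecast of 2.05 Å for C3-O5 turned out 0.06 Å too long, which counts as a hit.

For comparison, the closed ring has C4-C6 measuring 1.54 Å at the product end of the path and C3-O5 measuring 1.42 Å.

How far has the electronic rearrangement gone at the transition state? By bond order is meant the Wiberg bond order in the IAO basis, by charge the IAO charge, at B3LYP-D3(BJ)/def2-SVP. Along the old diene chain, the calculation has a C8-C9 bond order of 1.43 at the transition state, a C4-C8 bond order of 1.38 and a C9-C3 bond order of 1.45. The carbonyl bond shows a C6-O5 bond order of 1.44. The new bonds show a C4-C6 bond order of 0.45 and a C3-O5 bond order of 0.37. Between the two molecules, partner A has given up 0.18 e of charge at the transition state, and partner B has taken up 0.18 e of charge at the transition state.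

That leaves the place of the saddle point on the path. C4-C6 has made 46% of its change in bond order at the transition state, and C3-O5 has made 39% of its change in bond order. On average the two forming bonds stand at 42% of their change in bond order. The blind forecast that the transition state would be central holds: the transition state is central. On the same geometries the more reliable ωB97M-V/def2-TZVP gives this step a barrier of 23.6 kcal/mol and a reaction energy of -29.2 kcal/mol.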